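`C[C:8]1=[CH:6][CH2:4][N:7]=[N:1][C@H:2]1C`

C4-N7 and C2-N1 are the two bonds to break in `C[C:8]1=[CH:6][CH2:4][N:7]=[N:1][C@H:2]1C>>C/[C:8]([CH:6]=[CH2:4])=[CH:2]/C.[N:7]#[N:1]`, and the bonds to build up are C4-C6, C8-C2 and N1-N7. As drawn, from left to right, this step is a retro-Diels-Alder loss of dinitrogen from a 3,6-dihydropyridazine to a diene.

Start with the reactant, `C[C:8]1=[CH:6][CH2:4][N:7]=[N:1][C@H:2]1C`. Its ring has six members. Going round from C8 they are C8, C6, C4, N7, N1 and C2, and C2 is joined back to C8. Two double bonds are drawn in the ring, one between C8 and C6 and one between N7 and N1. The two nitrogens carry nothing beyond their ring bonds.

Now the groups at the reacting atoms. C8 carries a methyl group and no hydrogen. C6 carries one hydrogen. C4 is a methylene, with two hydrogens and no carbon group of its own. C2 carries one hydrogen and a methyl group, and it is the stereocentre of the ring. The two carbons bonded to nitrogen therefore differ as drawn: C4 is a ring methylene beside C6, while C2 has its own methyl group and stands beside C8, which has a methyl group too. The two methyl groups sit on neighbouring ring carbons, C8 and C2.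

Now follow the bonds round the ring. C4-N7 breaks and C2-N1 breaks, which opens the ring and releases N7 and N1 as one small molecule, `[N:7]#[N:1]`. N1-N7 rises to a triple bond. C4-C6 rises to a double bond. C8-C2 rises to a double bond. C6-C8 drops to a single bond. Six bonds change in all, and none of them joins atoms that were apart in the reactant. One molecule goes in and two come out.

The other product is the diene `C/[C:8]([CH:6]=[CH2:4])=[CH:2]/C`. All six carbons of the reactant stay in it: C4 as the methylene end, C6 with its hydrogen, C8 with its methyl group, and C2 with its hydrogen and methyl group. The stereocentre at C2 gives way to a double bond with a geometry of its own. The methyl group on C2 is drawn on the same side of the double bond between C8 and C2 as C6.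

A bond's progress is the share made of its change in Wiberg bond order from end to end of the path; the energies, electronic, in the gas phase, at B3LYP-D3(BJ)/def2-SVP, count from the minimum at the reactant end of the path. The barrier comes to 13.8 kcal/mol, the reaction energy to -30.2 kcal/mol. The saddle point in numbers: C4-N7 1.88 Å (bond order 0.55) and C2-N1 1.85 Å (bond order 0.56). 42%: so far, on the mean, the two breaking bonds have come at the saddle point; over 274 steps of the class, computed alike, the median is 38%, and the middle eight tenths run from 35% to 41%: this step lies at the upper edge of that span, within a point of its end. Halved at the median of their reaction energies, -31.5 kcal/mol, these steps show a median of 38% at the saddle points of the more downhill half and of 39% in the other half: within a point of each other: in this class the two halves do not part; this step is of the less downhill half. Beside two other classes computed alike, from the most downhill on, each with its median reaction energy and the median of how far the bonds have come at its saddle points: this step's class, 274 steps: -31.5 kcal/mol, 38%; a [2+2] cycloaddition of two ketenes to a 4-alkylidene beta-lactone (the diketene type), 251 steps: -30.8 kcal/mol, 33%; a [1,5]-sigmatropic hydrogen shift, 508 steps: -3.4 kcal/mol, 49%. In this step's class the bonds have come within 3 points of the class's median in eight of ten or more of the steps: so much to allow for on a next step of the class.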